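As drawn, `Brc1ccc([C@@H:7]2[CH:2]=[CH:4][S:8]2)cc1` and `N#CC[C@@H:7]1[CH:2]=[CH:4][S:8]1` are both four-membered rings of three carbons and one sulfur, with one double bond inside the ring. In each, S8-C7 breaks, S8-C4 rises to a double bond, C2-C7 rises to a double bond and C4-C2 drops to a single bond. The products are the open chains `[S:8]=[CH:4]/[CH:2]=[CH:7]/c1ccc(Br)cc1` and `N#CC/[CH:7]=[CH:2]/[CH:4]=[S:8]`. The single difference stands on C7, an atom that loses its bond to sulfur. In the 4-bromophenyl member, C7 carries a benzene ring directly, with bromine on the ring carbon opposite. In the cyanomethyl member, C7 carries a methylene group, and the cyano group is attached to that methylene.

The forecaster reasoned that C7 would develop a p orbital as the ring opened. It reasoned that the aryl ring could overlap with that orbital and stabilise the transition state. The forecaster expected the bromine to perturb this only mildly. The forecaster thought that the saturated methylene would keep the cyano group from conjugating with C7, and that the group would act only inductively. The cyanomethyl member should behave like an alkyl-substituted parent. The forecaster concluded that the 4-bromophenyl member would have the lower barrier, and it guessed how wide the gap would be.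

The level is ωB97M-V/def2-TZVP//B3LYP-D3(BJ)/def2-SVP in the gas phase and the energies are given in electronic energy, unless something else is named; a barrier is counted from the reactant at its lowest located minimum. The blind forecast that the 4-bromophenyl member would have the lower barrier holds: the barrier in electronic energy above the reactant at its lowest located minimum at ωB97M-V/def2-TZVP//B3LYP-D3(BJ)/def2-SVP in the gas phase for the cyanomethyl member, 29.0 kcal/mol, is higher than that for the 4-bromophenyl member, 22.3 kcal/mol. On the size of the gap, the blind forecast of 3.0 kcal/mol for the gap by which the 4-bromophenyl member would lie below the other, both barriers taken in electronic energy above the reactant at its lowest located minimum at ωB97M-V/def2-TZVP//B3LYP-D3(BJ)/def2-SVP in the gas phase, came out 3.7 kcal/mol too small. Between the two members, the barrier in electronic energy above the reactant at its lowest located minimum at ωB97M-V/def2-TZVP//B3LYP-D3(BJ)/def2-SVP in the gas phase of the cyanomethyl member lies 6.7 kcal/mol above that of the 4-bromophenyl member.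

The transition states are the next place to look, one atom of the breaking bond at a time. Bond orders are Wiberg bond orders in the IAO basis and charges are IAO charges, at B3LYP-D3(BJ)/def2-SVP. For the placing of each saddle point along the path, the transition state is central in both members. The atom bearing the changed group comes into view next. At C7, the charge on C7 at the transition state of the 4-bromophenyl member, -0.04 e, and that at the transition state of the cyanomethyl member, -0.03 e, are about the same. The sulfur atom is the partner of C7 in the bond that breaks. For that atom, the charge on S8 at the transition state of the 4-bromophenyl member, -0.09 e, is more negative than that at the transition state of the cyanomethyl member, -0.05 e.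

The step ends at the open chains, where the two members can be set side by side once again. For the whole step, the reaction energy in electronic energy between the separate, relaxed molecules of the two sides at ωB97M-V/def2-TZVP//B3LYP-D3(BJ)/def2-SVP in the gas phase for the 4-bromophenyl member, -6.7 kcal/mol, is lower than that for the cyanomethyl member, -2.8 kcal/mol. Returning to the barrier, the barrier in electronic energy above the reactant at its lowest located minimum at B3LYP-D3(BJ)/def2-SVP in the gas phase for the cyanomethyl member, 23.2 kcal/mol, is higher than that for the 4-bromophenyl member, 14.5 kcal/mol.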